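`C[C:1](Cl)=[C:8]=O.BrC=[C:9]=[O:7]`

Which bonds have to be made and broken between C1, C8, C9 and O7 in this reaction: `C[C:1](Cl)=[C:8]=O.BrC=[C:9]=[O:7]>>C[C@:1]1(Cl)[C:8](=O)[O:7]/[C:9]1=C\Br`?

As drawn, from left to right, this step is a [2+2] cycloaddition of two ketenes to a 4-alkylidene beta-lactone (the diketene type).

Let us take the bonds one at a time. Two bonds form, C1-C9 and C8-O7: the new carbon-carbon bond and the new carbon-oxygen bond that join the two molecules. C1-C8 drops to a single bond, and C9-O7 drops to a single bond. A bond that breaks in full stands nowhere in this drawing, since each of these two links remains in place as a single bond.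

Now look at the two molecules that carry these atoms. The ketene `C[C:1](Cl)=[C:8]=O` has C1 double-bonded to C8, and C8 double-bonded to an oxygen atom that bears no label. C1 carries a methyl group and a chlorine atom. The ketene `BrC=[C:9]=[O:7]` has C9 double-bonded to O7, and on its other side C9 is double-bonded to a carbon that carries a bromine atom and a hydrogen atom.

Each molecule therefore brings a different pair of atoms. The chlorine-bearing ketene brings its carbon-carbon double bond, C1 and C8. The bromine-bearing ketene brings its carbon-oxygen double bond, C9 and O7. The oxygen on C8 stays double-bonded to it, and the double bond from C9 to the bromine-bearing carbon stays as well.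

What is new in the product `C[C@:1]1(Cl)[C:8](=O)[O:7]/[C:9]1=C\Br` is a four-membered ring. It runs from C1 to C8, on to O7, on to C9 and back to C1. C1 now bears the methyl group, the chlorine atom and two ring carbons, and it is drawn as a stereocentre. C8 is a carbonyl carbon between C1 and O7. C9 bears O7, C1 and the double bond to the bromine-bearing carbon.

Counted from the separated molecules; in this class two molecules meet at the saddle point; all at B3LYP-D3(BJ)/def2-SVP, geometries and harmonic frequencies too, as ideal gases at 298.15 K and 1 atm each.

A Gibbs free energy of activation adds to the electronic barrier the changes in zero-point energy, thermal enthalpy and, times minus the temperature, entropy.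

In electronic energy 9.8 kcal/mol, in free energy 23.6 kcal/mol: this reaction's correction comes to +13.8 kcal/mol.

Two molecules become one unit at the saddle point, so free motion turns into vibration: the entropy term alone comes to +13.4 kcal/mol.

Four in five of 272 counted reactions of the class show a correction from +13.1 kcal/mol to +14.9 kcal/mol, median +14.0 kcal/mol; here it lies inside that range.

Adding 14.0 kcal/mol to the electronic barrier of each of these reactions gave the one in free energy to within 0.9 kcal/mol in at least four cases in five: the margin to keep.

Here: 9.8 kcal/mol plus 14.0 kcal/mol makes 23.8 kcal/mol, against 23.6 kcal/mol computed: 0.2 kcal/mol apart, inside the margin.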